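`Clc1ccccc1C[S@@H+:1][SiH2-:9]>>Clc1ccccc1C[S:1][SiH3:9]`

`Fc1ccc(C[S@H+:1][SiH2-:9])cc1>>Fc1ccc(C[S:1][SiH3:9])cc1`

The pair shown is made of two reactions of a single class: each time, from left to right as drawn, a shift of a hydrogen from sulfur to silicon in the Lewis adduct of a silylene with a single thiol molecule, the second half of the insertion into the S-H bond, computed in the gas phase.

The single change between the two structures is the position and identity of one halogen on a benzene ring. In the 2-chlorophenyl member, chlorine stands on the ring carbon adjacent to the ring carbon that bears the methylene link. In the 4-fluorophenyl member, fluorine stands on the ring carbon opposite the one that bears that link. The left-hand side of each reaction is one molecule in which S1 carries a positive formal charge and bears H1, the methylene carbon and Si9. Si9 carries a negative formal charge and bears two hydrogens besides. The right-hand side is one molecule in which S1 and Si9 carry no formal charge, and Si9 bears three hydrogens, the former H1 among them. In both members, the right-hand side has the Si9-H1 bond, which forms, and has lost the S1-H1 bond, which breaks. The halogen-bearing ring sits on neither S1 nor Si9. It is joined to the methylene carbon, which is bonded to S1, and so it stands further off from the atoms whose bonds change, on each side of both reactions.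

One definition serves both members: right-hand side less left-hand side, taken between the reactant and the product, each at its lowest located minimum; the same structures, optimised at B3LYP-D3(BJ)/def2-SVP, are used for both kinds of energy, and the harmonic frequencies come from that level; the four reaction energies are computed at B3LYP-D3(BJ)/def2-SVP for the gas phase; a difference of 1.0 kcal/mol or less is too close to call; above that, the lower reaction energy is the more negative or less positive one; zero-point correction means adding, for each molecule, the energy that its harmonic vibrations keep at absolute zero.

For the reaction energy in electronic energy the calculation returns -42.3 kcal/mol for the 2-chlorophenyl member and -43.7 kcal/mol for the 4-fluorophenyl member, so that the 4-fluorophenyl member lies 1.4 kcal/mol lower.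

The reaction energies in the zero-point-corrected energy are -41.5 kcal/mol (the 2-chlorophenyl member) and -42.9 kcal/mol (the 4-fluorophenyl member); the difference comes to 1.4 kcal/mol, and the lower value belongs to the 4-fluorophenyl member.

The 4-fluorophenyl member's reaction energy less the 2-chlorophenyl member's equals the energy of an exchange on paper, in which the 4-fluorophenyl member's reaction runs forwards and the 2-chlorophenyl member's backwards.

The 2-chlorophenyl member's reaction energy shifts by +0.8 kcal/mol between electronic energy and the zero-point-corrected energy; the 4-fluorophenyl member's shifts by +0.8 kcal/mol; the difference is -1.4 kcal/mol both times: unchanged to the tenth.

In this class, where 123 pairs of 117 reactions are counted, a pair's difference changes by a median of 0.1 kcal/mol, against 0.8 kcal/mol for a reaction energy alone, both as sizes; in eight pairs out of ten the change is 0.2 kcal/mol or less; for the 60 pairs that can be ranked in electronic energy, the ranking in the zero-point-corrected energy is the same in 54, reversed in none and too close to call in 6; this pair is one of the pairs counted for the class.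

If a pair is a new one of this class, carry the difference in electronic energy over unchanged; eight times out of ten the difference in the zero-point-corrected energy lies within 0.2 kcal/mol of that; of the 60 ranked pairs the ranking survives in 54; single reaction energies are shifted at least twice as much, 0.8 kcal/mol against 0.1 kcal/mol in the median; the 0.2 kcal/mol reflects how the differences scatter, not how accurate the harmonic treatment is.

The rule holds exactly here: the difference is the same to the tenth at both settings; the ranking is the same both times: the 4-fluorophenyl member lies lower in electronic energy and in the zero-point-corrected energy.

How often such an estimate holds was counted on some computed cases of the class; for further cases it may hold less often.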